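`Fc1c(F)c(F)c(-c2ccc[n:5][c:2]2[N:6]=[N+:1]=[N-:4])c(F)c1F`

A: On the six-membered ring of the reactant, C2 stands beside the ring nitrogen N5 and bears the azide group through N6. The carbon on the other side of C2 bears the pentafluorophenyl group.

B: And the azide itself?

A: It is a chain of three nitrogens: N6 on the ring, N1 in the middle with a formal plus charge, and N4 at the end with a formal minus charge. Both links in the chain are drawn as double bonds.

B: Which reaction are we looking at?

A: The step as drawn is `Fc1c(F)c(F)c(-c2ccc[n:5][c:2]2[N:6]=[N+:1]=[N-:4])c(F)c1F>>Fc1c(F)c(F)c(-c2ccc[n:5]3[n:4][n:1][n:6][c:2]23)c(F)c1F`.

B: What is joined in the product that is apart in the reactant?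

A: N5 and N4. In the reactant they are linked only through C2, N6 and N1, and in the product N5-N4 is a new bond, so the chain closes back onto the six-membered ring.

B: Does the new bond use the nitrogen that already stands on the ring?

A: No. N6 stays bonded to C2, and N4, the terminal nitrogen, is the one that bonds to N5. N5 is bonded to two ring atoms in the reactant and to three atoms in the product.

B: What ring results?

A: The product has a five-membered ring of four nitrogens and one carbon, fused to the six-membered ring. The two rings share one carbon-nitrogen edge.

B: Does anything leave, and what happens to the fluorinated ring?

A: Nothing leaves, as reactant and product are isomers. The pentafluorophenyl group keeps all its bonds.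

B: And the formal charges?

A: The plus on N1 and the minus on N4 are gone in the product as drawn, which carries no formal charges. C2-N6 is drawn single in the reactant and lies in the new ring of the product.

B: How high is the barrier to closing that ring?

A: No structure was relaxed in a solvent: each number there rests on single points at the gas-phase geometries and is set against the gas phase; energies are electronic, at B3LYP-D3(BJ)/def2-SVP, the barrier counted from the minimum at the reactant end of the path; 0.5 kcal/mol or less counts as about the same.

B: The calculation gives the ring closure a barrier of 20.5 kcal/mol in the gas phase.

A: In the conductor-like model acetonitrile lowers the barrier by 1.4 kcal/mol and toluene lowers it by 0.7 kcal/mol.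

B: In SMD acetonitrile lowers the barrier by 2.2 kcal/mol and toluene lowers it by 1.3 kcal/mol.

A: For acetonitrile SMD leaves the barrier 0.8 kcal/mol below the conductor-like model's, the larger of the two gaps between the models.

B: The charges are IAO charges.

A: The labelled atoms are N5, the ring nitrogen, C2, the ring carbon that bears the azide, and N6, N1 and N4, the three nitrogens of the azide; N5-N4 forms, C2-N6 gains double-bond character, and N1-N4 changes as well.

B: At the transition state the labelled atoms bear 0.37 e less charge, signs aside, than at the reactant end of the path.

A: In every 100 steps computed alike whose labelled atoms bear over 0.10 e less charge, signs aside, at the transition state, acetonitrile in the conductor-like model lowers the barrier in 31, raises it in 33 and leaves it about the same in 36: this step belongs to the 31 with the lower barrier; in SMD acetonitrile lowers this step's barrier.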